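Take the step `C1CC1[B:5](C1CC1)[CH2:4][C:1]#[N:8]>>C1CC1[B:5](C1CC1)[N:8]=[C:1]=[CH2:4]`: the bond to make is B5-N8 and the bond to break is B5-C4. As drawn, from left to right, this step is a 1,3 shift of boron from carbon to nitrogen in alpha-boryl nitriles. Boron carries two cyclopropyl groups on both sides of the arrow. On the left it sits on the methylene carbon C4, which is joined through C1 to the cyano group. On the right it sits on N8, and C4, C1 and N8 form a chain with two double bonds. C4-C1 rises to a double bond. C1-N8, drawn triple on the left, is drawn double on the right. C4, C1 and N8 stand in a row, so boron has to get from one end of a three-atom chain to the other.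

As someone who plans reactions, I want two answers here. How much energy does it take to carry boron from C4 to N8? And how much does that figure differ from one level of theory to another? The saddle point and the minima on both sides were optimised at B3LYP-D3(BJ)/def2-SVP, in the gas phase. The other two levels are single points on those structures. One convention holds for all that comes: read every energy as electronic energy at B3LYP-D3(BJ)/def2-SVP in the gas phase unless the sentence names something else, and every barrier as measured from the reactant at its lowest located minimum.

I look at what a change of level does, and only then at the barriers. I take B3LYP-D3(BJ)/6-31G(d) and then B3LYP/6-31G(d). For the first of these, set against B3LYP-D3(BJ)/def2-SVP, B3LYP-D3(BJ)/6-31G(d)//B3LYP-D3(BJ)/def2-SVP raises the barrier, counted from the reactant at its lowest located minimum, by 1.1 kcal/mol, both in electronic energy in the gas phase. For the second, set against B3LYP-D3(BJ)/def2-SVP, B3LYP/6-31G(d)//B3LYP-D3(BJ)/def2-SVP raises the barrier, counted from the reactant at its lowest located minimum, by 2.0 kcal/mol, both in electronic energy in the gas phase.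

So what are the barriers themselves, starting from the level of the geometry? To carry boron from C4 to N8, the calculation needs a barrier of 31.2 kcal/mol at B3LYP-D3(BJ)/def2-SVP in the gas phase, in electronic energy, above the reactant at its lowest located minimum. The next figure in the same order is a barrier of 32.3 kcal/mol at B3LYP-D3(BJ)/6-31G(d)//B3LYP-D3(BJ)/def2-SVP in the gas phase, in electronic energy, above the reactant at its lowest located minimum. The third is a barrier of 33.2 kcal/mol at B3LYP/6-31G(d)//B3LYP-D3(BJ)/def2-SVP in the gas phase, in electronic energy, above the reactant at its lowest located minimum.

Now the other end of the step: where does the product `C=C=NB(C1CC1)C1CC1`, with boron on nitrogen, stand against the reactant `N#CCB(C1CC1)C1CC1`? The level of the geometry gives a reaction energy of -4.7 kcal/mol at B3LYP-D3(BJ)/def2-SVP in the gas phase, in electronic energy, between the reactant and the product, each at its lowest located minimum. Next in the same order comes a reaction energy of -0.7 kcal/mol at B3LYP-D3(BJ)/6-31G(d)//B3LYP-D3(BJ)/def2-SVP in the gas phase, in electronic energy, between the reactant and the product, each at its lowest located minimum. The third figure is a reaction energy of -2.5 kcal/mol at B3LYP/6-31G(d)//B3LYP-D3(BJ)/def2-SVP in the gas phase, in electronic energy, between the reactant and the product, each at its lowest located minimum.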